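The forecaster thought at once of a methyl transfer inside one molecule. What do the drawn structures allow one to say? In `[H]/N=[C:8](/C[O-:9])[N+:3](C)(C)[CH3:5]` a negatively charged oxygen, O9, stands a few bonds from the positively charged nitrogen N3, which carries three methyl groups, one of them C5. In `[H]/N=[C:8](/C[O:9][CH3:5])[N:3](C)C` that methyl carbon is bonded to oxygen. C5-O9 forms and C5-N3 breaks, and both formal charges are gone. The reacting atoms close a ring of five atoms at the transition state.

What would have to be known to put a height on the barrier? The forecaster reasoned that a charge-separated reactant should lie high above its neutral product. It reasoned that an unsolvated alkoxide should be a very strong nucleophile. Both points, the forecaster argued, should push the barrier down and should make the transition state look like the reactant. Against this the forecaster reasoned that a backside displacement would want oxygen, carbon and nitrogen close to collinear, and that a ring of five could not deliver that angle. The forecaster thought the bent array would add to the cost. It also judged, mistakenly, that the nitrogen should leave less readily than a simple amine would, when in fact the attached electron-withdrawing C=N group makes N3 the better leaving group. Weighing these, the forecaster expected a moderate barrier and an early transition state. In it the bond to nitrogen would be stretched only somewhat, and the bond to oxygen would still be long.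

Where do the two bonds stand at the saddle point? The calculation starts from a C5-N3 distance of 1.51 Å at the reactant end of the path and finds lengths of 2.15 Å for C5-O9 and 2.00 Å for C5-N3 at the transition state. At the other end it gives a C5-O9 distance of 1.41 Å at the product end of the path. As for the course of the transfer, the path runs in one stage.

Lengths alone say nothing on how far the bonding has changed, so a second measure is needed. A word on terms: by bond order is meant the Wiberg bond order in the IAO basis, by charge the IAO charge, at B3LYP-D3(BJ)/def2-SVP. The calculation gives C5-O9 with a bond order of 0.40 at the transition state and C5-N3 with a bond order of 0.49. Counted as progress, the two forming and breaking bonds have made 42% of their change in bond order on average. How evenly do the two changes run? The calculation gives a synchronicity of 0.87 at the transition state.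

What happens to the charge on the oxygen? The calculation puts -0.74 e on O9 at the reactant end of the path and -0.64 e on O9 at the transition state.

Now the energies, and with them a convention: unless something else is named, an energy here is an electronic energy at ωB97M-V/def2-TZVP on geometries from B3LYP-D3(BJ)/def2-SVP in the gas phase, and a barrier is counted from the minimum at the reactant end of the path. How large is the driving force on which the forecaster leaned? The calculation gives a reaction energy of -51.3 kcal/mol in electronic energy between the minima at the two ends of the path at ωB97M-V/def2-TZVP//B3LYP-D3(BJ)/def2-SVP in the gas phase. And the climb itself? The calculation gives a barrier of 31.8 kcal/mol in electronic energy above the minimum at the reactant end of the path at ωB97M-V/def2-TZVP//B3LYP-D3(BJ)/def2-SVP in the gas phase.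

The verdicts come item by item. On the barrier: the blind forecast of 21.0 kcal/mol for the barrier in electronic energy above the minimum at the reactant end of the path at ωB97M-V/def2-TZVP//B3LYP-D3(BJ)/def2-SVP in the gas phase came out 10.8 kcal/mol too low. On the place of the transition state along the path: the blind forecast that the transition state would be early does not hold: the transition state is central. On the forming bond: the blind forecast of 2.18 Å for C5-O9 at the transition state came out 0.03 Å too long, which counts as a hit. On the breaking bond: the forecast of 1.92 Å for C5-N3 came out 0.08 Å too short, which counts as a hit.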